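`Cc1ccc([C:5]2=[CH:1][CH:2]=[CH:4]C[CH2:8]2)cc1`

Reading the drawing, a para-tolyl group sits on C5, and the two ring neighbours of C5 are C8, a methylene carbon that carries H8, and C1, a vinylic carbon with one hydrogen: `Cc1ccc([C:5]2=[CH:1][CH:2]=[CH:4]C[CH2:8]2)cc1>>Cc1ccc([C:5]2=[CH:8]C[CH2:4][CH:2]=[CH:1]2)cc1`. The step drawn here, read from left to right, is a [1,5]-sigmatropic hydrogen shift.

The reactant is a cyclohexadiene: a six-membered carbon ring with two conjugated double bonds and the tolyl group as its only substituent. The double bonds are C5-C1 and C2-C4, joined through the single bond C1-C2, and this places the aryl-bearing C5 at one end of the diene and C4 at the other. C1, C2 and C4 each carry one hydrogen and no substituent. The remaining ring atom is an unlabelled methylene carbon that links C8 to C4 and has no bond on the list of changes. The methyl group lies para to C5 on the aryl ring, and that ring is the same on both sides of the arrow.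

H8 starts on C8 and ends on C4, the two ends of the carbon chain C8, C5, C1, C2, C4. H8-C8 breaks and H8-C4 forms. Along the chain, C8-C5 rises to a double bond, C1-C2 rises to a double bond, C5-C1 drops to a single bond and C2-C4 drops to a single bond. New in the product is a diene running C8, C5, C1, C2, with the tolyl-bearing C5 inside it, and C4 as a methylene carbon bearing the former H8.

Both barriers are electronic energies in the gas phase, counted from the reactant at its lowest located minimum, on geometries from B3LYP-D3(BJ)/def2-SVP. -0.5 kcal/mol: by so much this step's barrier moves from M06-2X/def2-TZVP, 45.0 kcal/mol, to ωB97M-V/def2-TZVP, 44.5 kcal/mol. The 502 steps of its class computed alike show +0.2 kcal/mol in the median for that change, eight of ten between -0.4 kcal/mol and +1.0 kcal/mol: this step lies under the lower end of that span. Between M06-2X/def2-TZVP and ωB97M-V/def2-TZVP the class's median move is small, +0.2 kcal/mol: on a next step of this class computed alike it is the allowance that counts: 0.8 kcal/mol around the barrier at M06-2X/def2-TZVP with the median added, as in eight of ten or more of these steps. Tried on this step: 45.2 kcal/mol expected, 44.5 kcal/mol found at ωB97M-V/def2-TZVP: off by 0.7 kcal/mol, inside the allowance.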